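Question: what does exchanging the 4-pyridyl group for an oxazol-2-yl group do to the loss of carbon dioxide from a lactone ring?

The 4-pyridyl member, `O=[C:2]1[CH2:8]/[C:7](=C/c2ccncc2)[O:3]1`, is a four-membered ring. C2 carries the carbonyl oxygen and is bonded to O3 and C8, while C7 is bonded to O3 and C8 and carries an exocyclic double bond. The far carbon of that double bond bears the 4-pyridyl group and is not one of the labelled atoms. The varied group therefore sits one atom away from C7. The other member, `O=C1C/C(=C/c2ncco2)O1`, has the same ring and carries in that place an oxazol-2-yl group, joined through the ring carbon between oxygen and nitrogen.

The step as drawn is `O=[C:2]1[CH2:8]/[C:7](=C/c2ccncc2)[O:3]1>>O=[C:2]=[O:3].C(c1ccncc1)=[C:7]=[CH2:8]`. C8-C2 breaks and O3-C7 breaks, while C2-O3 and C8-C7 each rise to a double bond, leaving carbon dioxide and an allene.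

The forecaster reasoned that C7 would carry partial positive charge and that this charge would be relayed through the exocyclic double bond into the varied group. The forecaster judged that neither group would act as a donor. It reasoned that the oxazol-2-yl group would be the poorer partner for that charge and that the two reactants would be affected comparably. The forecaster expected the 4-pyridyl member to have the lower barrier. The forecaster reasoned that the effect would have to cross two bonds and that both groups would be withdrawing, and it guessed a figure for the gap from that.

The level is ωB97M-V/def2-TZVP//B3LYP-D3(BJ)/def2-SVP in the gas phase and the energies are given in electronic energy, unless something else is named; a barrier is counted from the reactant at its lowest located minimum. On the direction of the effect, the blind forecast that the 4-pyridyl member would have the lower barrier holds: the barrier in electronic energy above the reactant at its lowest located minimum at ωB97M-V/def2-TZVP//B3LYP-D3(BJ)/def2-SVP in the gas phase for the oxazol-2-yl member, 55.7 kcal/mol, is higher than that for the 4-pyridyl member, 53.6 kcal/mol. In the calculation, the barrier in electronic energy above the reactant at its lowest located minimum at ωB97M-V/def2-TZVP//B3LYP-D3(BJ)/def2-SVP in the gas phase of the 4-pyridyl member lies 2.1 kcal/mol below that of the oxazol-2-yl member. The blind forecast of 1.5 kcal/mol for the gap by which the 4-pyridyl member would lie below the other, both barriers taken in electronic energy above the reactant at its lowest located minimum at ωB97M-V/def2-TZVP//B3LYP-D3(BJ)/def2-SVP in the gas phase, came out 0.6 kcal/mol too small, which counts as a hit.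

At the transition state the bond to look at is O3-C7, at the ring carbon nearest to the varied group. O3-C7 at the transition state of the 4-pyridyl member, 2.17 Å, is longer than that bond at the transition state of the oxazol-2-yl member, 2.10 Å. Then comes the other breaking bond: C8-C2 at the transition state of the oxazol-2-yl member, 1.85 Å, is longer than that bond at the transition state of the 4-pyridyl member, 1.80 Å.

How far have these bonds come? Bond orders are Wiberg bond orders in the IAO basis, at B3LYP-D3(BJ)/def2-SVP. The mean share of their change in bond order that the two breaking bonds have made at the transition state of the oxazol-2-yl member, 63%, and that at the transition state of the 4-pyridyl member, 62%, are about the same. The transition state is late in both members. Within each member, at the transition state of the 4-pyridyl member, O3-C7 is further along than C8-C2, and O3-C7 is further along than C8-C2 at the transition state of the oxazol-2-yl member.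

How evenly do the two bonds change? The synchronicity at the transition state of the 4-pyridyl member, 0.69, is smaller than that at the transition state of the oxazol-2-yl member, 0.76.

Where does the step end? The reaction energy in electronic energy between the separate, relaxed molecules of the two sides at ωB97M-V/def2-TZVP//B3LYP-D3(BJ)/def2-SVP in the gas phase for the oxazol-2-yl member, 0.7 kcal/mol, and that for the 4-pyridyl member, 0.7 kcal/mol, are about the same.

For comparison, the barrier in electronic energy above the reactant at its lowest located minimum at B3LYP-D3(BJ)/def2-SVP in the gas phase for the 4-pyridyl member, 49.3 kcal/mol, is lower than that for the oxazol-2-yl member, 51.7 kcal/mol.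

Does the O3-C7 distance at the transition state go along with the barrier in this pair?

In this pair the lower barrier in electronic energy above the reactant at its lowest located minimum at ωB97M-V/def2-TZVP//B3LYP-D3(BJ)/def2-SVP in the gas phase goes with the longer O3-C7 distance at the transition state.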